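The bonds to be made and broken can be read from the reaction as drawn, `C/[N:6]=[C:8](\c1ccoc1)[O:7][c:9]1ccccc1>>C[N:6]([C:8](c1ccoc1)=[O:7])[c:9]1ccccc1`: C9-N6 is the bond to be made and C9-O7 the bond to be broken. As drawn, from left to right, this step is a Chapman rearrangement.

The molecule on the left is an aryl imidate. Its central carbon, C8, has a double bond to N6 and a single bond to O7, and O7 is joined through C9 to a phenyl ring. The molecule on the right is a tertiary amide, in which C8 is the carbonyl carbon, O7 is the carbonyl oxygen, and N6 is the amide nitrogen. The two are isomers, with one molecule on each side and no formal charge on either.

Two further bonds differ between the drawings: O7-C8 rises to a double bond, and C8-N6 drops to a single bond. N6 has two bonded neighbours in the imidate and three in the amide, whereas O7 has two in the imidate and one in the amide. The group carried by N6 is a methyl group. The group carried by C8 is a furan ring, attached through a beta carbon of that ring. C9 is a carbon of the phenyl ring, and its bond outside that ring is to O7 on the left and to N6 on the right.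

Each reaction energy is the difference between the reactant and the product, each at its lowest located minimum: what the product side has, less what the reactant side has; throughout this class one molecule becomes another; the geometries, the harmonic frequencies and the energies all come from one level, B3LYP-D3(BJ)/def2-SVP in the gas phase. For this step the calculation gives a reaction energy of -21.7 kcal/mol in electronic energy and of -21.1 kcal/mol with zero-point energy: its correction is +0.6 kcal/mol. The correction is a change in zero-point energy, the energy that every vibration keeps even at absolute zero: no molecule is gained or lost here, so the correction reflects stiffer or softer vibrations, not more or fewer of them. For the 14,077 computed steps of whatever class in which one molecule becomes another, the largest with 26 non-hydrogen atoms, the median of the corrections is 0.0 kcal/mol and four in five fall between -0.9 kcal/mol and +1.8 kcal/mol; where no class is known, nothing is added to the electronic reaction energy; keep a margin of 1.8 kcal/mol. Set apart as this class, 151 counted steps show a median correction of +0.6 kcal/mol, with +0.3 kcal/mol to +0.8 kcal/mol for four in five; the step told here stands inside that range. The class's rule gives a further step's reaction energy with zero-point energy as its electronic reaction energy plus 0.6 kcal/mol, give or take 0.3 kcal/mol (how far that range reaches from its median); a margin here is on the correction alone, not on the reaction energy's own accuracy. Worked on this step, the rule by the count of molecules keeps -21.7 kcal/mol; computed: -21.1 kcal/mol; 0.6 kcal/mol apart, inside the count's margin of 1.8 kcal/mol. With the class's median, -21.7 kcal/mol plus 0.6 kcal/mol, the estimate for this step, -21.1 kcal/mol, meets the computed value to the tenth; of the two the class's rule lands nearer.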